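What can be said before any calculation? Only what the drawing shows. The azide `COC[N:5]=[N+:8]=[N-:6]` carries a methoxymethyl group on N5, N6 at the far end of the chain bears nothing, and N8 is bonded to both. The alkene `C[C:1](C1CC1)=[CH2:7]` has its double bond between C1 and C7: C1 holds a methyl group and a cyclopropyl ring, and C7 is a bare methylene end. Each molecule has one substituted end and one bare end.

What has to be settled is which end meets which. Both ways close a ring of five atoms, and each way forms two new bonds. One way goes by the name substituted carbon at substituted nitrogen: `COC[N:5]=[N+:8]=[N-:6].C[C:1](C1CC1)=[CH2:7]>>COC[N:5]1[N:8]=[N:6][CH2:7][C@:1]1(C)C1CC1`. Here N5-C1 forms and N6-C7 forms, giving `COCN1N=NC[C@]1(C)C1CC1`. The other way goes by the name substituted carbon at terminal nitrogen: `COC[N:5]=[N+:8]=[N-:6].C[C:1](C1CC1)=[CH2:7]>>COC[N:5]1[N:8]=[N:6][C@:1](C)(C2CC2)[CH2:7]1`. There N5-C7 forms and N6-C1 forms, giving `COC[N:5]1[CH2:7][C@@:1](C)(C2CC2)[N:6]=[N:8]1`. On either way C1-C7 drops to a single bond and N5-N8 drops to a single bond.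

What would one expect from the structures alone? The forecaster reasoned that the alkyl groups would make the alkene electron-rich. It reasoned that C7 would be the nucleophilic end and that C1 would best accommodate positive character. The forecaster thought that N6 would be the more electrophilic end of the azide. It reasoned that the best electronic match would pair C7 with N6 and C1 with N5. The forecaster argued that bringing the substituted atoms C1 and N5 together would carry a penalty. It judged that the flexible methoxymethyl group could turn away from that penalty. The forecaster expected that the substituted carbon at substituted nitrogen path would have the lower barrier. It guessed a figure for the gap between the two.

Before any energy can be weighed, one convention is needed: unless something else is named, an energy here is an electronic energy at ωB97M-V/def2-TZVP on geometries from B3LYP-D3(BJ)/def2-SVP in the gas phase and a barrier is counted from the separated molecules. On the order of the two barriers, the blind forecast that the substituted carbon at substituted nitrogen path would have the lower barrier holds: the barrier in electronic energy above the separated molecules at ωB97M-V/def2-TZVP//B3LYP-D3(BJ)/def2-SVP in the gas phase on the substituted carbon at substituted nitrogen path, 20.2 kcal/mol, is lower than that on the substituted carbon at terminal nitrogen path, 21.5 kcal/mol. The blind forecast of 2.0 kcal/mol for the gap by which the substituted carbon at substituted nitrogen path would lie below the other, both barriers taken in electronic energy above the separated molecules at ωB97M-V/def2-TZVP//B3LYP-D3(BJ)/def2-SVP in the gas phase, came out 0.7 kcal/mol too large, which counts as a hit.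

Two barriers say nothing yet about what the saddle points look like. What has to be known next is how far each new bond has come. By bond order is meant the Wiberg bond order in the IAO basis, by charge the IAO charge, at B3LYP-D3(BJ)/def2-SVP. In the calculation, N5-C1 has made 30% of its change in bond order at the transition state of the substituted carbon at substituted nitrogen path, and N6-C7 has made 40% of its change in bond order. For the rival pair of bonds, N5-C7 has made 35% of its change in bond order at the transition state of the substituted carbon at terminal nitrogen path, and N6-C1 has made 36% of its change in bond order. Do these saddle points stand near the reactants or near the products? The transition state is early in both paths.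

Which of the two paths, then, does the calculation put in front? The substituted carbon at substituted nitrogen path is favoured over the substituted carbon at terminal nitrogen path, of the paths computed. In numbers, the barrier in electronic energy above the separated molecules at ωB97M-V/def2-TZVP//B3LYP-D3(BJ)/def2-SVP in the gas phase of the substituted carbon at terminal nitrogen path lies 1.3 kcal/mol above that of the substituted carbon at substituted nitrogen path.

What differs between the two saddle points, atom by atom? Take the nitrogen that carries the methoxymethyl group: the charge on N5 at the transition state of the substituted carbon at substituted nitrogen path, -0.26 e, is more negative than that at the transition state of the substituted carbon at terminal nitrogen path, -0.23 e. At the bare nitrogen, the charge on N6 at the transition state of the substituted carbon at substituted nitrogen path, -0.17 e, and that at the transition state of the substituted carbon at terminal nitrogen path, -0.18 e, are about the same. What of the two alkene carbons? The optimised structure on the one path has 0.08 e on C1 at the transition state of the substituted carbon at substituted nitrogen path and -0.30 e on C7. The rival path has 0.02 e on C1 at the transition state of the substituted carbon at terminal nitrogen path and -0.25 e on C7.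

A sceptic also asks about the far end of each path: what do the two ring products come to? The reaction energy in electronic energy between the separate, relaxed molecules of the two sides at ωB97M-V/def2-TZVP//B3LYP-D3(BJ)/def2-SVP in the gas phase on the substituted carbon at terminal nitrogen path, -34.3 kcal/mol, is lower than that on the substituted carbon at substituted nitrogen path, -32.3 kcal/mol.

One check remains: what do the barriers look like at the level used for the geometries? There, the barrier in electronic energy above the separated molecules at B3LYP-D3(BJ)/def2-SVP in the gas phase on the substituted carbon at terminal nitrogen path, 14.9 kcal/mol, is higher than that on the substituted carbon at substituted nitrogen path, 13.5 kcal/mol.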